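`c1ccc(O[C:7](/[CH:1]=[CH:8]\[CH:6]=[CH2:5])=[CH2:2])cc1>>c1ccc(O[C:7]2=[CH:1][CH:8]=[CH:6][CH2:5][CH2:2]2)cc1`

`C1COC([C:7](/[CH:1]=[CH:8]\[CH:6]=[CH2:5])=[CH2:2])O1>>C1COC([C:7]2=[CH:1][CH:8]=[CH:6][CH2:5][CH2:2]2)O1`

As drawn, from left to right, either reaction is a 6 pi electrocyclic ring closure.

Both reactions share one carbon framework: an open-chain conjugated triene with the six carbons C2, C7, C1, C8, C6 and C5 in a row. Its double bonds are C7-C2, C8-C1 and C5-C6, and C2 and C5 are methylene ends. C8-C1 is drawn cis, with C7 and C6 on the same side of it. In the phenoxy member and the 1,3-dioxolan-2-yl member alike, C5-C2 forms and closes the ring. C7-C2 drops to a single bond. C8-C1 drops to a single bond. C5-C6 drops to a single bond. C1-C7 rises to a double bond. C6-C8 rises to a double bond. Nothing leaves either molecule, and each product is an isomer of its reactant. The one change between the members is the group on C7. The phenoxy group is a benzene ring attached through an oxygen atom. The 1,3-dioxolan-2-yl group is a five-membered ring of three carbons and two oxygens, attached through the carbon between the oxygens. C7 is bonded directly to C2, so the group sits next to an atom of the new bond. Each product is a cyclohexadiene, a six-membered carbon ring with two double bonds. There the group remains on C7, at the C1-C7 double bond.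

A barrier means, for both members, the height above the reactant at its lowest located minimum; the numbers compared are electronic energies in the gas phase; at 1.0 kcal/mol or less a gap counts as too close to call; the energies at both levels rest on the geometries optimised at B3LYP-D3(BJ)/def2-SVP.

The barriers at M06-2X/def2-TZVP are 29.5 kcal/mol for the phenoxy member and 28.2 kcal/mol for the 1,3-dioxolan-2-yl member: the two lie 1.3 kcal/mol apart, and the 1,3-dioxolan-2-yl member has the lower barrier.

At ωB97M-V/def2-TZVP the calculation gives 29.3 kcal/mol for the phenoxy member and 27.4 kcal/mol for the 1,3-dioxolan-2-yl member: the 1,3-dioxolan-2-yl member has the lower one, by 1.9 kcal/mol.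

Set against M06-2X/def2-TZVP, ωB97M-V/def2-TZVP moves the phenoxy member's barrier by -0.2 kcal/mol and the 1,3-dioxolan-2-yl member's by -0.8 kcal/mol; taken as the 1,3-dioxolan-2-yl member's barrier less the phenoxy member's, the gap is -1.3 kcal/mol at M06-2X/def2-TZVP and -1.9 kcal/mol at ωB97M-V/def2-TZVP, a move of 0.6 kcal/mol.

For the 108 pairs counted in this class, which 88 reactions make up, a barrier's move has a median size of 0.2 kcal/mol, a gap's move one of 0.3 kcal/mol, and eight of ten gaps move by no more than 0.4 kcal/mol; the order that is called at M06-2X/def2-TZVP, in 64 pairs, stands at ωB97M-V/def2-TZVP in 50, is turned round in none and is too close to call in 14; this pair is one of those counted.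

Turning to a further pair of the class, take the gap at M06-2X/def2-TZVP as the estimate of the gap at ωB97M-V/def2-TZVP, usually to within 0.4 kcal/mol; the barriers themselves move no further in this class: 0.2 kcal/mol in the median against 0.3 kcal/mol; the 0.4 kcal/mol comes from the spread of the gaps' moves and holds nothing of the error of either level.

For this pair the gap's move is 0.6 kcal/mol: beyond the 0.4 kcal/mol of eight in ten; the order of the two holds, with the 1,3-dioxolan-2-yl member the lower at M06-2X/def2-TZVP as at ωB97M-V/def2-TZVP.

How often such an estimate holds was counted on some computed cases of the class; for further cases it may hold less often.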